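The question is which bonds change in `C[N:6](N[C:9](O)=[O:7])[CH:8]=O>>C[N:6]1N[C:9]1(O)[O:7][CH:8]=O` and what barrier that change carries. N6-C9 forms, C8-O7 forms, N6-C8 breaks, and C9-O7 drops to a single bond. A class means here the same pattern of bonds that form, break or change their order, between the same elements; its members are steps of two public data sets, computed anew. The reactant is an open chain, and neither structure carries a formal charge. N6 is a tertiary nitrogen: it bears a methyl group, the formyl carbon C8 and a second nitrogen. That second nitrogen carries one hydrogen and links N6 to C9. C8 bears one hydrogen and a doubly bonded oxygen of its own, and these two stay on C8 on both sides of the arrow. C9 bears the second nitrogen, a hydroxyl group and the doubly bonded O7, which makes this end of the chain a carbamic acid unit. The atoms whose bonds change are therefore N6, C8, O7 and C9, and at the saddle point these reacting atoms form a ring of four atoms. The second nitrogen stands outside that ring and keeps its hydrogen. The methyl group stays on N6 and the hydroxyl group stays on C9. New in the product is a ring of three atoms, made up of N6, the second nitrogen and C9, and a formate ester link through O7. C9 now bears both ring nitrogens, the hydroxyl group and O7, each by a single bond. On geometries from B3LYP-D3(BJ)/def2-SVP throughout: electronic energies in the gas phase, with barriers from the minimum at the reactant end of the path. -0.1 kcal/mol: by so much this step's barrier moves from M06-2X/def2-TZVP, 77.5 kcal/mol, to ωB97M-V/def2-TZVP, 77.4 kcal/mol. Its class, 96 steps computed alike, has a median of -0.6 kcal/mol for that change, with eight of ten from -2.4 kcal/mol to +0.5 kcal/mol: this step lies inside that span. The barrier at M06-2X/def2-TZVP with the class's median added came within 1.8 kcal/mol of the barrier at ωB97M-V/def2-TZVP in eight of ten or more of these steps: allow for as much on a next step of the class. For this step too the sum came within the allowance: 76.9 kcal/mol, 0.5 kcal/mol from its barrier at ωB97M-V/def2-TZVP; without the median added the miss is 0.1 kcal/mol; this step is itself among the 96 steps counted.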